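How far along its path does the saddle point of this step lie: `C[C@H:8](Br)[C:9](=[O:1])[CH:6]=[N+:3]=[N-:4]>>C[C@H:8](Br)[CH:6]=[C:9]=[O:1].[N:3]#[N:4]`?

Start with the bonds that have to be made and broken. C8-C6 forms, C8-C9 breaks and C6-N3 breaks: that is one new bond between two carbons and two bonds lost.

The step drawn here, read from left to right, is a Wolff rearrangement.

Now take the molecules in turn and read them off the drawing, atom by atom. The reactant, `C[C@H:8](Br)[C:9](=[O:1])[CH:6]=[N+:3]=[N-:4]`, is a diazo ketone. Its chain runs from C8 through C9 to C6 and on to N3 and N4. C8 is a stereocentre, and it carries a methyl group, a bromine atom and a hydrogen. C9 is the carbonyl carbon: it holds O1, and its two carbon neighbours are C8 and C6. C6 carries one hydrogen and the diazo group, with a formal positive charge on N3 and a formal negative charge on N4.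

On the right of the arrow stand two molecules, both of them neutral, with the formal charges gone. N3 and N4 have left as dinitrogen, `N#N`, joined by a triple bond; in the reactant they are drawn with a double bond between them. The other product is the ketene `C[C@H:8](Br)[CH:6]=[C:9]=[O:1]`. In it C6, C9 and O1 form a chain with two consecutive double bonds, and C9 has two neighbours, C6 and O1. C9-C6 rises to a double bond.

C8 now stands on C6, and it has brought with it everything it carried: the methyl group, the bromine atom and its hydrogen. It is drawn as a stereocentre on this side of the arrow too. C6 keeps its own hydrogen.

Compare the carbon chains on the two sides. On the left the methyl carbon leads to C8, then C9, then C6. On the right it leads to C8, then C6, then C9. The last two carbons have traded places in the chain, and O1 stays on C9 throughout. Each of the three bonds named at the start touches C8 or C6, and C6 appears in two of them.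

At B3LYP-D3(BJ)/def2-SVP in the gas phase: electronic energies, counted from the minimum at the reactant end of the path; a bond's progress is the share made of its change in Wiberg bond order between the path's two ends. 45.4 kcal/mol up to the saddle point, -25.2 kcal/mol from end to end of the path. The saddle point has C8-C6 at 2.20 Å (bond order 0.18), C8-C9 at 1.62 Å (bond order 0.77) and C6-N3 at 2.19 Å (bond order 0.22). On the mean the three forming and breaking bonds have come 40% of their way at the saddle point; the 90 steps of its class computed alike show a median of 40%, eight of ten between 39% and 41%: this step lies at that median. Cut in two at their median reaction energy, -23.2 kcal/mol, these steps stand so: the more downhill half has its saddle points at a median of 40%, the other half at 40%: within a point of each other: in this class the two halves do not part; this step is of the more downhill half. Three classes, computed alike and ordered by their median reaction energies, each with that median and, behind it, the median of how far the bonds have come at its saddle points: a 1,3-dipolar cycloaddition of an azomethine imine to an alkyne, 57 steps: -58.7 kcal/mol, 24%; this step's class, 90 steps: -23.2 kcal/mol, 40%; a loss of dihydrogen from a cyclohexa-1,4-diene to an arene, 45 steps: -3.4 kcal/mol, 47%. On a next step of this step's class allow for one point to either side of the class's median: eight of ten or more of its steps lie within that. On the same geometries the more reliable ωB97M-V/def2-TZVP gives this step a barrier of 35.2 kcal/mol and a reaction energy of -35.4 kcal/mol. At ωB97M-V/def2-TZVP the median reaction energy for this step's class would be about -33 kcal/mol in place of -23.2 kcal/mol.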